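`C[Si](C)(C)C[C:1]1=[CH:3][CH2:2][C:5](=[O:8])[C@@H:9]1C`

Which bonds have to be made and broken in this step, and what stands on each side of it?

Start with C9-C5 and C2-C5, the two bonds that have to break in this reaction: `C[Si](C)(C)C[C:1]1=[CH:3][CH2:2][C:5](=[O:8])[C@@H:9]1C>>C[Si](C)(C)C/[C:1](=[CH:9]/C)[CH:3]=[CH2:2].[C-:5]#[O+:8]`. As drawn, from left to right, this step is a cheletropic loss of carbon monoxide from a cyclic ketone to a diene.

The reactant is a cyclic ketone with a five-membered ring and one ring double bond. C5 is its carbonyl carbon, double-bonded to O8 and joined in the ring to C2 and C9. C2 is a methylene carbon joined to C3, and C3, which carries one hydrogen, is double-bonded to C1. C1 carries the trimethylsilylmethyl group and is joined to C9. C9 carries a methyl group and one hydrogen, and it is a stereocentre as drawn.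

On the right stand two molecules. One is carbon monoxide, in which C5 and O8 are joined by a triple bond, with a formal negative charge on C5 and a formal positive charge on O8. The other is an open-chain diene. In it C9-C1 rises to a double bond, C3-C2 rises to a double bond, and C1-C3 drops to a single bond. No bond forms between two atoms that were unbonded on the left. C2 is now a methylene end, and C9 is no longer a stereocentre: the C9-C1 double bond has a defined geometry as drawn.

By reaction energy is meant the difference between the separate, relaxed molecules of the two sides; the comparison is of electronic energies in the gas phase; both levels are run on one set of geometries, from B3LYP-D3(BJ)/def2-SVP. From B3LYP-D3(BJ)/def2-SVP to ωB97M-V/def2-TZVP this step's reaction energy goes from 30.7 kcal/mol to 26.7 kcal/mol: the reaction energy shifts by -4.0 kcal/mol. In this class, with 454 steps counted, the same change of level shifts the reaction energy by -4.6 kcal/mol in the median, by -6.5 kcal/mol to -3.4 kcal/mol in eight of ten; this step, one of those counted, lies inside that span. On a further step of the class, its reaction energy at B3LYP-D3(BJ)/def2-SVP less 4.6 kcal/mol stands for the one at ωB97M-V/def2-TZVP, allowing 1.9 kcal/mol, as far as that span reaches from the median; the margin is on the shift between the two levels alone, not on how accurate either level is. On this step: 30.7 kcal/mol less 4.6 kcal/mol gives 26.1 kcal/mol, where ωB97M-V/def2-TZVP gives 26.7 kcal/mol; the difference, 0.6 kcal/mol, is inside the margin.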